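The forecaster thought at once of two hydrogens handed from one molecule to the other. I keep that in mind and read the structures myself.

The reactants are `C#C[C:1](C)=[O:5]` and `[H]/N=[CH:7]/[NH2:6]`. The products are `C#C[CH:1](C)[OH:5]` and `N=[C:7]=[NH:6]`. In the ketone, C1 carries an ethynyl group, a methyl group and a double bond to O5. In the other reactant, C7 carries H7 and sits between two nitrogens. N6 carries H6. In the products, the former H7 sits on C1 and the former H6 sits on O5. So C1-H7 forms and O5-H6 forms. C7-H7 breaks and N6-H6 breaks. C1-O5 drops to a single bond. N6-C7 rises to a double bond. The reacting atoms C1, O5, H6, N6, C7 and H7 make a ring of six atoms at the transition state. That much I can commit to.

Now the forecast. The forecaster reasoned that taking two hydrogens from the nitrogen partner would cost a good deal, and it thought the cumulated product a high-energy species. It reasoned that adding hydrogen to the ketone would pay back only part of that cost. The forecaster concluded that the step should run uphill and that the transition state should be late. For the barrier, the forecaster assumed an intrinsic barrier typical of ring-shaped hydrogen transfers and expected the uphill energy to come on top. It thought the ethynyl group would make C1 a better acceptor for H7, and it thought the lone pair on N6 would help H7 to leave. The forecaster argued that H7 should matter most at the transition state, so it expected C7-H7 to be strongly stretched. It pictured H6 between two electronegative atoms and expected it to sit near the middle or a little beyond.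

The saddle point and the energies are the RGD1 data set's: electronic energies at B3LYP-D3/TZVP in the gas phase, each side as the set optimised it, each molecule on its own. The set assigned the saddle point to this reaction with a trained classifier and reports no path followed from it at a DFT level. Bond orders (Wiberg, IAO basis) and IAO charges are ours, at B3LYP-D3(BJ)/def2-SVP on the set's geometries.

I take the geometry first. I ask about the bond that gives up H7. The optimised saddle point has C7-H7 at 1.42 Å at the transition state. On that length, the forecast of 1.45 Å for C7-H7 was 0.03 Å too long, which counts as a hit. Its partner on the acceptor side shows up as C1-H7 at 1.30 Å.

Next, H6. The saddle point places O5-H6 at 1.23 Å. The forecast of 1.25 Å for O5-H6 was 0.02 Å too long, which counts as a hit. The other bond to H6 appears as N6-H6 at 1.24 Å.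

Lengths alone do not tell me how much bond there is. I turn to bond orders. For the two forming bonds, the bond order of O5-H6 at the transition state, 0.41, is smaller than that of C1-H7, 0.53. For the two breaking bonds, the bond order of N6-H6 at the transition state, 0.48, is larger than that of C7-H7, 0.38. The two bonds that only change order come with an N6-C7 bond order of 1.51 at the transition state and a C1-O5 bond order of 1.23.

How far has each bond come? For H7: C7-H7 has made 59% of its change in bond order, and C1-H7 has made 57% of its change in bond order. For H6: N6-H6 has made 47% of its change in bond order, and O5-H6 has made 47% of its change in bond order. I note that at the transition state, N6-H6 and O5-H6 are about equally far along. Across all four, on average the four forming and breaking bonds stand at 53% of their change in bond order at the transition state. Where the saddle point stands between the two sides: the blind forecast that the transition state would be late does not hold: the transition state is central.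

Now the energies. The balance of the step is a reaction energy of 10.3 kcal/mol. The way back has a reverse barrier above the separate products that comes to 30.8 kcal/mol. The forward climb comes out as a barrier above the separate reactants that comes to 41.0 kcal/mol. As for the height, the blind forecast of 35.0 kcal/mol for the barrier was 6.0 kcal/mol too low.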